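The step as drawn is `CC(C)S(=O)(=O)N1CC[C@@H]2NC(C[C@@H:8]2C1)=O.[N:1]1([O:7])C(c2ccccc2C1=O)=O>>O=S(=O)(C(C)C)N1C[C:8]2CC(=O)N[C@H]2CC1.[OH:7][N:1]1C(=O)c2c(C1=O)cccc2`. On the left, a six-membered ring carrying an isopropylsulfonyl group on its nitrogen is fused to a five-membered lactam, and C8 is a ring-fusion carbon that bears H8. The partner has O7 on N1, and N1 stands between the two carbonyl groups of a five-membered imide ring fused to a benzene ring. On the right, C8 has lost H8 and O7 bears it: the C8-H8 bond breaks and the H8-O7 bond forms. Read left to right, the step is a hydrogen atom transfer to the phthalimide N-oxyl radical.

The forecaster was given the structures, the changing bonds, the method and the questions, but no number. The forecaster reasoned that the new oxygen-hydrogen bond would be rather weak for its kind, because the nitrogen should stabilise the oxyl radical. C8 was thought to have no direct help from a neighbouring pi system or lone pair, and the forecaster judged its tertiary character worth only limited stabilisation. The forecaster concluded that the step should be uphill. The forecaster argued that the electrophilic oxyl would meet a C8-H8 bond slightly deactivated by the sulfonamide nitrogen and the lactam unit. The fused bicycle should also hinder approach somewhat. Each of these points should add to the barrier. Because the step should be uphill, the forecaster expected a somewhat late transition state. H8 should stand past the midpoint between C8 and O7, with the carbon-hydrogen bond stretched. The forecaster expected H8-O7 to be the shorter of the two distances, because that bond should be intrinsically shorter and the transfer product-like.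

From here on, energies are gas-phase electronic energy, counted from the two partners' complex. The source of both energies and geometries is the neural network potential OrbMol v2. The potential stands in for ωB97M-V/def2-TZVPD. Every electronic energy includes a correction from a small network taught on like steps at the potential's target DFT level.

For the step as a whole the calculation gives an 18.3 kcal/mol reaction energy from one end of the path to the other, with the products still together as one complex. The climb comes out as an activation barrier of 26.6 kcal/mol. The blind forecast of 18.0 kcal/mol for the barrier turned out 8.6 kcal/mol too low. A single conformer and arrangement of the partners was followed, and a lower one may exist.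

Now the geometries. The N1-O7 bond of the oxyl shows N1-O7 of length 1.25 Å at the reactant end, an N1-O7 distance of 1.33 Å at the saddle point and an N1-O7 distance of 1.37 Å in the path's last minimum. The breaking bond has a C8-H8 distance of 1.09 Å at the start of the path and a C8-H8 distance of 1.33 Å at the transition state. The guess of 1.33 Å for C8-H8 proved right to the printed digit. In the forming bond, the optimised structures place an H8-O7 distance of 0.98 Å at the path's end beside H8-O7 of length 1.19 Å at the saddle point. The forecast of 1.19 Å for H8-O7 proved right to the printed digit. The electronic energies hold no zero-point energy, while a hydrogen moves in this step.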